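The methyl member: `C[Si](C)(C)[N:4]=[N+:3]=[N-:7].C[C:6](C)=[CH2:9]>>C[Si](C)(C)[N:4]1[N:3]=[N:7][C:6](C)(C)[CH2:9]1`. The formyl member: `C[Si](C)(C)[N:4]=[N+:3]=[N-:7].C[C:6](C=O)=[CH2:9]>>C[Si](C)(C)[N:4]1[N:3]=[N:7][C@:6](C)(C=O)[CH2:9]1`. The two reactions drawn here belong to one class: read from left to right, each is a 1,3-dipolar cycloaddition of an azide to an alkene.

One swap separates the two drawings: a methyl group on C6 in the methyl member, a formyl group on C6 in the formyl member. C6 is a reacting atom, so the varied group sits directly on an atom that gains a bond. Each alkene also has one fixed methyl group on C6, and its other alkene carbon, C9, is a bare methylene end.

The azide partner is trimethylsilyl azide in both reactions: silicon carries three methyl groups and is bonded to N4, the end of the chain N4, N3, N7. As drawn, N3 has the formal plus charge and N7 the formal minus charge.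

For both members, two bonds form, N4-C9 and N7-C6, and nothing is drawn as breaking outright. C9-C6 drops to a single bond, and N4-N3 drops to a single bond. The carbonyl of the formyl group takes no part in these drawn changes.

Each product is a five-membered ring of N4, N3, N7, C6 and C9, with a double bond between N3 and N7 and the silyl group still on N4. C6 carries two methyl groups in the methyl member's product. In the formyl member's product it carries a methyl and a formyl group and is a stereocentre, drawn as one enantiomer.

The level B3LYP-D3(BJ)/def2-SVP and the gas phase apply to every barrier here; either member's barrier starts from the separated molecules; gaps of 1.0 kcal/mol or less are left uncalled; both kinds of energy rest on the geometries computed at B3LYP-D3(BJ)/def2-SVP, and the harmonic frequencies are computed there too; for the free energies every molecule counts as an ideal gas at 1 atm and 298.15 K; the free energy, unlike the electronic energy, counts that two separate molecules give up free motion to reach one saddle point. The methyl member's barrier stands at 18.9 kcal/mol and the formyl member's at 14.6 kcal/mol in electronic energy, a gap of 4.3 kcal/mol with the formyl member as the lower. In free energy the barrier is 31.9 kcal/mol for the methyl member and 29.3 kcal/mol for the formyl member: the two lie 2.6 kcal/mol apart, and the formyl member has the lower barrier. Between electronic energy and free energy the two barriers move by +13.0 kcal/mol (the methyl member) and +14.7 kcal/mol (the formyl member); taken as the formyl member's barrier less the methyl member's, the gap is -4.3 kcal/mol in electronic energy and -2.6 kcal/mol in free energy, a move of 1.7 kcal/mol. Among 490 counted pairs that 505 reactions of the class form, 13.8 kcal/mol is the median size of a barrier's move and 0.5 kcal/mol that of a gap's; eight of ten gaps move by 1.0 kcal/mol or less; where the gap is called in electronic energy, in 278 pairs, the order holds in free energy in 222, turns in none and is too close to call in 56; this pair is one of those counted. As for a further pair of this class, the estimate of the gap in free energy is the gap in electronic energy, to within 1.0 kcal/mol in eight cases of ten; a barrier by itself moves by 13.8 kcal/mol in the median, at least twice as far as a gap (0.5 kcal/mol); these numbers leave aside how near the harmonic treatment comes to the truth. This pair's gap moves by 1.7 kcal/mol, beyond the allowance of 1.0 kcal/mol; the formyl member has the lower barrier in electronic energy and in free energy alike: the order holds.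

How often such an estimate holds was counted on some computed cases of the class; for further cases it may hold less often.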